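Notes to self on this step, as drawn: `N(C(=O)c1ccccc1)c1ccn(c(=O)n1)C[C@H]1C(=O)C(=C[C@H](O1)CO[C:7](=O)[O-:2])F.C([CH2:8][Br:9])=C>>c1cc(C(=O)Nc2ccn(C[C@H]3C(C(F)=C[C@H](O3)CO[C:7]([O:2][CH2:8]C=C)=O)=O)c(n2)=O)ccc1.[Br-:9]`.

The forecaster thought that the anionic oxygen O2 would attack C8 from the back and expel bromide. The forecaster reasoned that the allyl double bond next to C8 could overlap with the bonds changing at the transition state, which should ease the barrier beside a simple primary alkyl bromide. It reasoned that an anion and a polar neutral should attract each other strongly. The forecaster concluded that the transition state should lie close in energy to the isolated molecules. The forecaster judged the carbonate to be a moderately weak nucleophile, with its charge shared by two oxygens. It thought the anion might fold and stabilise its charge internally, and it reasoned that some of this would be lost at the saddle point. The forecaster expected the transition state to sit above the separate molecules and not below them. The forecaster expected a somewhat early transition state. It expected C8-Br9 to be stretched from its normal length, and it expected O2-C8 to be long beside its length in the product.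

Back to the drawing. In the reactants O2 carries the negative charge and C8 is bonded to Br9; in the products C8 is bonded to O2 and bromide stands alone as the anion. One bond forms, O2-C8, and one breaks, C8-Br9.

What happens here is an SN2 attack on an alkyl halide by an alkyl carbonate anion.

Both energies and geometries stem from OrbMol v2, which is a neural network potential. For everything below, energies are gas-phase electronic energy, counted from the separated molecules, save where noted.

How high is the step? The computation shows a barrier of 5.6 kcal/mol. The blind guess of 2.0 kcal/mol for the barrier turned out 3.6 kcal/mol too low. One initial conformer underlies the barrier.

Next, the bonds themselves. GFN2-xTB gave charges and Wiberg bond orders. The saddle point has an O2-C8 bond order of 0.33 at the transition state, a C8-Br9 bond order of 0.41 and a C7-O2 bond order of 1.34. On the charge side, the substrate has given up charge at the transition state, and the allyl bromide has taken up charge at the transition state.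

Now the lengths of the two changing bonds. The allyl bromide reactant has a C8-Br9 separation of 1.97 Å at the path's reactant end. Across at the transition state stands a C8-Br9 distance of 2.58 Å at the saddle. The guess of 2.38 Å for C8-Br9 proved 0.20 Å too short.

The product has O2-C8 at 1.46 Å at the product end of the path. The saddle point shows O2-C8 measuring 1.96 Å at the saddle point. The guess of 2.03 Å for O2-C8 lay 0.07 Å too long. The potential was fitted to ωB97M-V with def2-TZVPD.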